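`C[C:5]#[CH:1].c1cc([S:9][OH:7])ccn1`

Which bonds must be made and broken among C1, C5, H7, O7 and S9? Read them off the drawing with me: `C[C:5]#[CH:1].c1cc([S:9][OH:7])ccn1>>C[C:5](=[CH2:1])[S@:9](c1ccncc1)=[O:7]`. The step drawn here, read from left to right, is a syn addition of a sulfenic acid to an alkyne over five centres, giving the vinyl sulfoxide. What do you find? C1-H7 and C5-S9 are new on the product side, and O7-H7 is gone. Now take the molecules one at a time. On the left you have propyne, `[CH:1]#[C:5]C`: C1 is the terminal carbon and carries one hydrogen of its own, while C5 is the inner carbon and carries the methyl group. Beside it stands the sulfenic acid, `[OH:7][S:9]c1ccncc1`. What is attached to its sulfur? S9 is bonded to a carbon of a six-membered pyridine ring, opposite the ring nitrogen, and to O7, and O7 carries H7. On the right you have a single molecule, `[CH2:1]=[C:5](C)[S@@:9](=[O:7])c1ccncc1`. What do you see at the reacting atoms? C1 is a methylene end, with the former H7 beside its own hydrogen. C5 holds the methyl group and S9, and the triple bond between C1 and C5 is drawn double here. At S9 you count C5, the pyridine ring and O7, which is drawn with a double bond to sulfur, and the drawing specifies the configuration at that sulfur.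

All energies are electronic energies in the gas phase; by reaction energy is meant the difference between the separate, relaxed molecules of the two sides; both levels are run on one set of geometries, from B3LYP-D3(BJ)/def2-SVP. For this step the calculation gives a reaction energy of -15.5 kcal/mol at B3LYP/def2-SVP and of -22.9 kcal/mol at B3LYP-D3(BJ)/def2-SVP: the reaction energy shifts by -7.4 kcal/mol. Among the 289 steps counted for this class, the shift has a median of -7.2 kcal/mol, eight of ten from -9.7 kcal/mol to -5.6 kcal/mol; among those counted, this step lies inside that span. For a further step of this class, take 7.2 kcal/mol off the value at B3LYP/def2-SVP, and the result estimates its reaction energy at B3LYP-D3(BJ)/def2-SVP; the margin is 2.5 kcal/mol (how far the span above reaches from its median); what the margin covers is the shift's spread among the counted steps, not the error of either level. On this step: -15.5 kcal/mol less 7.2 kcal/mol gives -22.7 kcal/mol, against -22.9 kcal/mol at B3LYP-D3(BJ)/def2-SVP; 0.2 kcal/mol apart, inside the margin.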